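`C[C:11]1([CH2:3][NH2:5])[N:12]=[N:14]1>>C[C:11]1=[N:12][NH:14]1.[NH:5]=[CH2:3]` is the first reaction, `[H]/N=[C:7](\[O:1]N)[CH2:2][N:13]=O>>N=[C:7]=[CH2:2].N[O:1][N:13]=O` the second reaction. Do the barriers of these two, a diazirine that sheds methanimine while a hydrogen moves from nitrogen to nitrogen and an open-chain nitroso compound that splits through a ring of four atoms, lie close to each other in electronic energy and in free energy alike?

Notes on the first reaction, starting with the reactant. `C[C:11]1([CH2:3][NH2:5])[N:12]=[N:14]1` is a diazirine: a ring of three atoms made of C11, N12 and N14, with a double bond between the two nitrogens. C11 is the one carbon of the ring, and it carries two groups outside the ring, a methyl group and an aminomethyl group. The aminomethyl group is the methylene C3 bonded to the amine nitrogen N5. N5 holds two hydrogens, one of them H5, and H5 is the one that moves.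

What changes there. N5-H5 breaks and N14-H5 forms: the hydrogen leaves the amine nitrogen and lands on a ring nitrogen. C11-C3 breaks, which detaches the side arm from the ring. C3-N5 rises to a double bond. Inside the ring C11-N12 rises to a double bond and N12-N14 drops to a single bond. Tally: one bond forms, two break, and three change their drawn order.

What is there at the end. `C[C:11]1=[N:12][NH:14]1` is still a ring of three atoms with the methyl group on its carbon, but the double bond now runs from carbon to nitrogen and the former H5 sits on N14. `[NH:5]=[CH2:3]` is methanimine, a methylene doubly bonded to a nitrogen that keeps its other hydrogen. New compared with the start: a nitrogen-hydrogen bond on the ring, and a carbon-nitrogen double bond in each product.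

Now the second reaction. `[H]/N=[C:7](\[O:1]N)[CH2:2][N:13]=O` is an open chain with no ring anywhere in the drawing. Its centre is C7, doubly bonded to an imine nitrogen that bears one hydrogen. C7 also holds O1, which carries an amino group, and the methylene C2. C2 is bonded to N13, the nitrogen of a nitroso group.

What changes there. C2-N13 breaks and C7-O1 breaks, and O1-N13 forms: the nitroso group leaves its carbon and is picked up by the oxygen, which itself lets go of C7. C2-C7 rises to a double bond. The reacting atoms C7, O1, N13 and C2 form a ring of four atoms at the saddle point. Tally: one bond forms, two break. All five hydrogens stay on the atoms that held them in the reactant.

What is there at the end. `N=[C:7]=[CH2:2]` is a ketenimine: C2, C7 and the imine nitrogen in a row, with two double bonds meeting at C7. `N[O:1][N:13]=O` strings the amino group, O1, N13 and the nitroso oxygen into one chain. New compared with the start: an oxygen-nitrogen bond and the cumulated double bonds.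

Alike, off the drawings: each reactant is a single molecule that comes apart into two fragments, each has one bond forming and two breaking, and each releases a fragment with an imine nitrogen. Unlike: the first reactant has a ring and keeps it, the second has none; the first has no oxygen, the second has two; the first moves a hydrogen between two nitrogens, the second moves a whole nitroso group from carbon to oxygen. There are further differences in the drawings, for instance the methyl group in the first reactant. Read off the drawings, in the first reaction a hydrogen is among the atoms whose bonds form or break, in the second reaction none is; both start from one molecule and end as more than one.

Each barrier is counted from the minimum at the reactant end of the path; all stand at ωB97M-V/def2-TZVP on geometries from B3LYP-D3(BJ)/def2-SVP in the gas phase. Temperature 298.15 K; zero-point and thermal terms from a frequency calculation at B3LYP-D3(BJ)/def2-SVP. From electronic energy to free energy, the first reaction's barrier in kcal/mol reads 69.6 (electronic energy), 66.4 (zero-point energy added), 66.1 (enthalpy), 67.1 (free energy, harmonic, 1 atm), 66.8 (free energy, low modes after Grimme, 1 M). From electronic energy to free energy, the second reaction's barrier in kcal/mol reads 70.2 (electronic energy), 66.3 (zero-point energy added), 66.7 (enthalpy), 66.0 (free energy, harmonic, 1 atm), 66.1 (free energy, low modes after Grimme, 1 M). From 1 atm to 1 M neither free-energy barrier moves: in each reaction one species becomes one saddle point. Apart from the standard state, the last step moves the first reaction's barrier by -0.3 and the second's by +0.1 kcal/mol: the low modes' treatment after Grimme.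

For the aminomethyl diazirine handing H5 across, the first reaction's zero-point step, -3.2 kcal/mol, lies between the first and the last tenth of the 276 reactions from one molecule, where a hydrogen goes from nitrogen to nitrogen: median -3.5, first and last tenth -4.4 and -2.5 kcal/mol. Turning to the nitroso hop around C7, O1, N13 and C2, the second reaction's zero-point step, -3.9 kcal/mol, lies below the first tenth of the 2,894 reactions from one molecule with no hydrogen among the atoms whose bonds form or break, whose changing bonds close a ring of four: median -1.9, first and last tenth -3.3 and -0.8 kcal/mol. Side by side, hydrogen transfer and nitroso transfer: adding zero-point energy moves the second reaction's barrier by -3.9 and the first reaction's by -3.2 kcal/mol: the second reaction's step is the lower by 0.7 kcal/mol. With the bonds to hydrogen counted off the two reactants as drawn, above 2,500 cm-1 the first reaction has seven modes in the reactant and six at the saddle point, the second five and five; in both the first count equals the number of bonds to hydrogen atoms. N5-H5 breaks and N14-H5 forms in the diazirine case, and in the calculation the modes above 2,500 cm-1 move the first reaction's barrier by -4.9 and the second's by +0.3 kcal/mol: the first reaction's part is the lower by 5.2 kcal/mol; all other modes together move the first's by +1.7 and the second's by -4.2 kcal/mol. Hydrogen shift beside nitroso shift once again: against the run of pairs of this kind, of which 78 in 100 show it, the reaction with a hydrogen among the atoms whose bonds form or break does not have the lower zero-point step. Back to the opening question on the diazirine and the nitroso compound: in electronic energy and in free energy (low modes after Grimme, 1 M) alike the two barriers lie within 1.0 kcal/mol of each other.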